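In `CCOC(=O)[C:6]#[N+:7][S-:3].CS[CH:5]=[CH2:8]>>CCOC(=O)[C:6]1=[N:7][S:3][CH2:8][C@@H:5]1SC` two bonds have to be made, C6-C5 and S3-C8, while the two multiple bonds C6-N7 and C5-C8 each give up one bond order.

As drawn, from left to right, this step is a 1,3-dipolar cycloaddition of a nitrile sulfide to an alkene.

What does the first molecule bring? It is a nitrile sulfide carrying an ethyl ester group, and its reacting part is a chain of three atoms: C6, N7 and S3. C6 is triply bonded to N7, and its other neighbour is the carbonyl carbon of the ester group. N7 carries a formal positive charge and S3 a formal negative charge. S3 is bonded to N7 alone.

What does the second molecule bring? It is methyl vinyl sulfide, an alkene whose two carbons are C5 and C8, joined by a double bond. C5 bears one hydrogen and the methylthio group. C8 is the terminal methylene carbon, with two hydrogens and no other substituent.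

Which end meets which? As drawn, C6 joins C5, the carbon with the methylthio group, and S3 joins C8, the methylene end. The two alkene carbons thus bridge the two ends of the three-atom chain.

What is new in the product? A five-membered ring of C6, N7, S3, C8 and C5 now stands, and the formal charges are gone. C6-N7 is a double bond within that ring, with the ester group on C6. C5-C8 drops to a single bond. C5 is a stereocentre, drawn as one configuration, and bears the methylthio group and a hydrogen. C8 is a ring methylene bonded to S3.

Electronic energies in the gas phase, barriers from the complex of the two partners; both levels on geometries from B3LYP-D3(BJ)/def2-SVP. From the separated molecules this step's barrier at M06-2X/def2-TZVP reads 8.0 kcal/mol; they first bind to a complex 6.4 kcal/mol below them, and from that complex the barriers here are counted.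

-0.9 kcal/mol: by so much this step's barrier moves from M06-2X/def2-TZVP, 14.4 kcal/mol, to ωB97M-V/def2-TZVP, 13.5 kcal/mol. Among the 667 steps of its class computed alike the median move is -0.9 kcal/mol; between -1.5 kcal/mol and -0.3 kcal/mol lie eight of ten: this step lies inside that span. For a next step of this class computed alike: add the class's median to the barrier at M06-2X/def2-TZVP and allow for 0.6 kcal/mol: in eight of ten or more of these steps the sum lay that near the barrier at ωB97M-V/def2-TZVP. On this step itself 14.4 kcal/mol with the median added gives 13.5 kcal/mol, 0.0 kcal/mol from the 13.5 kcal/mol at ωB97M-V/def2-TZVP: within that allowance; with nothing added the two barriers lie 0.9 kcal/mol apart; this step is one of the 667 steps counted.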